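`CCO[C:7](=[CH2:2])[CH2:6][N+:8](C)(C)[O-:1]>>CCO[C:7]([CH2:2][O:1][N:8](C)C)=[CH2:6]`

`CCC(=O)[C:7](=[CH2:2])[CH2:6][N+:8](C)(C)[O-:1]>>CCC(=O)[C:7]([CH2:2][O:1][N:8](C)C)=[CH2:6]`

As drawn, from left to right, either reaction is a [2,3]-Meisenheimer rearrangement of an allylic amine oxide.

One change between the two drawings: the group on C7 is ethoxy in the ethoxy member and propanoyl in the propanoyl member. Ethoxy joins C7 through its oxygen, propanoyl through its carbonyl carbon. Everything else is identical. Each reactant is a tertiary amine oxide: N8 carries two methyl groups, the methylene carbon C6 and O1, with a formal positive charge on N8 and a formal negative charge on O1. C6 links N8 to C7, and C7 is double-bonded to the terminal methylene C2. Same bond changes in both members. C2-O1 forms and C6-N8 breaks. C2-C7 drops to a single bond and C7-C6 rises to a double bond. Note for later: the changed group stands on C7, the middle carbon of the allyl unit. C7 gets no new bonded partner and keeps the old ones, and it is directly bonded to both C2, which gains O1, and C6, which loses N8. Both products are neutral: O1 now bridges C2 and N8, N8 keeps its two methyl groups, C6 is the new terminal methylene, and the ethoxy or propanoyl group stays on C7.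

At 1.0 kcal/mol or less a gap counts as too close to call; no structure is optimised anew for either level: the geometries are those of B3LYP-D3(BJ)/def2-SVP; the kind of energy and the medium stay the same throughout: electronic energy, in the gas phase; either member's barrier starts from the reactant at its lowest located minimum.

At B3LYP-D3(BJ)/def2-SVP, the ethoxy member has a barrier of 14.8 kcal/mol and the propanoyl member one of 10.0 kcal/mol; between the two lies a gap of 4.8 kcal/mol, the propanoyl member being the lower.

At ωB97M-V/def2-TZVP the calculation gives 28.3 kcal/mol for the ethoxy member and 17.3 kcal/mol for the propanoyl member; the propanoyl member's is the lower by 11.0 kcal/mol.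

The ethoxy member's barrier moves by +13.5 kcal/mol from B3LYP-D3(BJ)/def2-SVP to ωB97M-V/def2-TZVP, the propanoyl member's by +7.3 kcal/mol; the gap between the two, counted as the propanoyl member's barrier less the ethoxy member's, changes from -4.8 kcal/mol to -11.0 kcal/mol, by 6.2 kcal/mol.

Taking the counted pairs of the class together, 196 pairs of 103 reactions, 10.5 kcal/mol is the median size of a barrier's move and 1.1 kcal/mol that of a gap's; eight of ten gaps move by 2.6 kcal/mol or less; of the 110 pairs with a called gap at B3LYP-D3(BJ)/def2-SVP the order is the same at ωB97M-V/def2-TZVP for 96, the other way round for none and too close to call for 14; this pair is among those counted.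

When a further pair of the class is taken up, what the gap is at B3LYP-D3(BJ)/def2-SVP serves as the estimate at ωB97M-V/def2-TZVP, and eight of ten stay within 2.6 kcal/mol of that; against a gap's 1.1 kcal/mol, a barrier's own median move is 10.5 kcal/mol: twice as much or more; none of these numbers says how accurate either level is.

This pair's own move of the gap, 6.2 kcal/mol, lies beyond the 2.6 kcal/mol that covers eight cases of ten; the propanoyl member has the lower barrier at B3LYP-D3(BJ)/def2-SVP and at ωB97M-V/def2-TZVP alike: the order holds.

How often such an estimate holds was counted on some computed cases of the class; for further cases it may hold less often.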